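`CS(=O)(=O)c1ccc(Oc2cc(O[C@H]3CCC[C@H]3O)[cH:6][c:3]([C:5]([NH:2][c:8]3scc[n:1]3)=[O:7])c2)cc1`

The bond C5-N2 is the part that moves in this molecule: `CS(=O)(=O)c1ccc(Oc2cc(O[C@H]3CCC[C@H]3O)[cH:6][c:3]([C:5]([NH:2][c:8]3scc[n:1]3)=[O:7])c2)cc1`. What happens here is a rotation about the carbon-nitrogen bond of an N-aryl amide. On the carbon side, C5 carries the carbonyl oxygen O7 and joins a benzene ring at C3. That ring holds a pair of ether links. One leads to a cyclopentane ring with a hydroxyl group on the carbon next to the ether carbon, and the other leads to a phenyl ring bearing a methylsulfonyl group at its far end. On the nitrogen side, N2 carries H2 and joins a thiazole ring at C8, a carbon bonded to both the ring sulfur and the ring nitrogen N1. OrbMol v2, a neural network potential, gave the numbers.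

The drawing leaves several things open. Which group faces O7 at each end of the turn, H2 or C8? Does C5-N2 stretch on the way up? Does N2 keep its three bonds in one plane, or does it fold? Do the benzene ring and the thiazole ring hold still while the amide turns? What does the whole step cost, and where does it end?

Start with the two ends. In the first minimum C8 stands on the side of O7, and in the second minimum H2 does. The torsion angle O7-C5-N2-H2 goes from about 175° in the first minimum to 72° at the transition state and to about 10° in the second minimum. The dihedral angle O7-C5-N2-C8 moves from about 0° through -58° at the transition state to about -165°. At the transition state both groups on N2 lean toward O7, one on each face of the carbonyl plane.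

Now look at the bond and the atom at its nitrogen end. C5-N2 reads 1.45 Å at the transition state, against 1.36 Å in the first minimum and 1.38 Å in the second minimum. The total of the bond angles around N2 is 360° in the first minimum, about 340° at the transition state and 360° in the second minimum.

Then come the ring attachments on either side of the amide. C3-C5 turns as well on the way, and the group joined through N2-C8 turns as well. The departure from flat about C3-C5 is about 20° in the first minimum, about 5° at the transition state and about 30° in the second minimum. At the transition state the departure from flat about N2-C8 comes to about 35°; it is about 0° in the first minimum and about 55° in the second minimum.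

Last come the energies. The scale is gas-phase electronic energy, and a barrier counts from the start, where nothing else is named. The turn costs a climb of 15.9 kcal/mol in electronic energy to the saddle point, and the same saddle point carries 15.6 kcal/mol in free energy of activation (Grimme, 298 K). Only one starting conformer was followed. The step ends 2.8 kcal/mol above its start in electronic energy. The free energy of the step comes to 3.2 kcal/mol. The potential copies ωB97M-V/def2-TZVPD. The second minimum faces a return barrier of 13.1 kcal/mol in electronic energy. The bond can also turn with the nitrogen pyramid inverted; that saddle point was not computed.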